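Take the reactant end of the path, before any bond has started to change. The whole step as drawn is `C[N:8]([C:3](c1ccncc1)=[O:4])[SiH:5](C)C>>C/[N:8]=[C:3](\c1ccncc1)[O:4][SiH:5](C)C`. The step drawn here, read from left to right, is a 1,3-shift of a silyl group from nitrogen to oxygen.

The reactant, `C[N:8]([C:3](=[O:4])c1ccncc1)[SiH:5](C)C`, is a neutral tertiary amide. Its nitrogen, N8, carries three groups: a methyl group, the carbonyl carbon C3 and the silicon atom Si5. C3 holds O4 by a double bond, and its third neighbour is a carbon of a pyridine ring, the ring carbon that stands opposite the ring nitrogen. That ring has six members, five carbons and the one nitrogen, and it is drawn alike on both sides of the reaction. Si5 bears one hydrogen and two methyl groups. At this end of the path O4 has C3 as its one neighbour, and Si5 is bound to N8.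

The product, `C/[N:8]=[C:3](/[O:4][SiH:5](C)C)c1ccncc1`, is an isomer of the reactant and is likewise neutral as drawn: a silyl imidate. N8 now has two neighbours, its methyl group and C3, and the link between them is drawn as a double bond. O4 stands between C3 and Si5, joined to each by a single bond. C3 still bears the pyridine ring, and Si5 still bears its hydrogen and its two methyl groups.

Reading the two structures against each other gives the bonds that change. Si5-O4 forms. Si5-N8 breaks. N8-C3 rises to a double bond. C3-O4 drops to a single bond. One bond thus forms and one breaks, and the other two change only in order: C3 stays bonded to both N8 and O4 at both ends of the path. The groups at the reacting atoms are therefore a methyl group on N8, the pyridine ring on C3, and the hydrogen and two methyl groups on Si5, and none of them changes its place.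

Counted from the minimum at the reactant end of the path, the energies are electronic, at B3LYP-D3(BJ)/def2-SVP in the gas phase; how far a bond has come is measured by the share made of its change in Wiberg bond order from end to end of the path. The step has a barrier of 14.9 kcal/mol and a reaction energy of +3.2 kcal/mol. The saddle point has Si5-O4 at 2.00 Å (bond order 0.40) and Si5-N8 at 2.02 Å (bond order 0.47). On the mean the two forming and breaking bonds have come 47% of their way at the saddle point; the 46 steps of its class computed alike show a median of 51%, eight of ten between 48% and 55%: this step lies at the lower edge of that span, within a point of its end. Cut in two at their median reaction energy, +9.2 kcal/mol, these steps part so: the less uphill half has its saddle points at a median of 49%, the other half at 53%: in this class the bonds have come less far at the saddle points of the less uphill steps; this step is of the less uphill half. Beside two other classes computed alike, from the most downhill on, each with its median reaction energy and the median of how far the bonds have come at its saddle points: 258 steps of the kind a 1,3-dipolar cycloaddition of an azomethine ylide to an alkene: -43.0 kcal/mol, 27%; 434 steps of the kind a 1,3-dipolar cycloaddition of an azide to an alkene: -21.0 kcal/mol, 35%; this step's own class, 46 steps: +9.2 kcal/mol, 51%. Eight of ten or more of the steps of this step's class keep within 4 points of its median; allow for as much on a next step of the class; less far the less uphill that next step is.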